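Notes to self, one step: `C[Si](C)(C)O[C:4]1=[CH:9][C:6](=O)[CH2:5]1>>C[Si](C)(C)O[C:4]([CH:9]=[C:6]=O)=[CH2:5]`.

Seeing the four-membered ring, the forecaster reasoned that no atom would be transferred and that the motion of C5 should govern the transition state. As drawn, from left to right, this step is an electrocyclic ring opening of a cyclobutenone to a vinylketene. Reading the drawing: the ring holds C4, C9, C6 and C5, with the siloxy group on C4 and the carbonyl oxygen on C6. As drawn, C6-C5 breaks, C4-C5 rises to a double bond, C6-C9 rises to a double bond and C9-C4 drops to a single bond.

Back to the forecast. The forecaster argued that the siloxy oxygen would push electron density through C4 toward the carbonyl oxygen as C6-C5 lengthened. That push should lower the barrier somewhat below that of the parent ring, and the forecaster thought the effect would stay small, taking the group to be remote from the breaking bond, though in fact it sits on C4, next to the C5 end of that bond. The forecaster judged that opening the four-membered ring would be the main driving force. Losing the carbonyl in favour of a ketene should leave the step close to thermoneutral, and the forecaster reasoned that the cross-conjugated product would add to that. A step like this, with one bond partly broken and a conjugated system partly formed, should have a central transition state. That central position should also set how far C6-C5 is stretched there. For the height, the forecaster combined the inherent barrier of the ring opening with the small lowering expected from the siloxy group.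

Now the calculation, and geometry comes first. How far has the breaking bond gone at the saddle point? The optimised structures have C6-C5 at 1.57 Å at the reactant end of the path and C6-C5 at 2.13 Å at the transition state. The forecast of 2.10 Å for C6-C5 was 0.03 Å too short, which counts as a hit.

Next, what the electrons are doing along the way. By bond order is meant the Wiberg bond order in the IAO basis, by charge the IAO charge, at B3LYP-D3(BJ)/def2-SVP. The path runs in one stage. The atoms of the breaking bond start out as C6 with a charge of 0.37 e at the reactant end of the path and C5 with a charge of -0.32 e. The calculation then has C6 with a charge of 0.40 e at the transition state and C5 with a charge of -0.42 e.

What do the four skeleton bonds look like at that point? The saddle point has C6-C5 with a bond order of 0.42 and C6-C9 with a bond order of 1.38. Beside these stand C4-C5 with a bond order of 1.30 and C9-C4 with a bond order of 1.27. As for the breaking bond's progress, C6-C5 stands at 57% of its change in bond order. The blind forecast that the transition state would be central holds: this is a central transition state.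

Energies last, the overall balance and then the climb. Barriers are counted from the minimum at the reactant end of the path; unless something else is named they are given in electronic energy with zero-point energy, in the gas phase, at ωB97M-V/def2-TZVP//B3LYP-D3(BJ)/def2-SVP. For the step as a whole the calculation has a reaction energy of 3.8 kcal/mol in electronic energy with zero-point energy between the minima at the two ends of the path at ωB97M-V/def2-TZVP//B3LYP-D3(BJ)/def2-SVP in the gas phase. The climb to the transition state comes out as a barrier in electronic energy with zero-point energy above the minimum at the reactant end of the path at ωB97M-V/def2-TZVP//B3LYP-D3(BJ)/def2-SVP in the gas phase that comes to 25.1 kcal/mol. The blind forecast of 27.0 kcal/mol for the barrier in electronic energy with zero-point energy above the minimum at the reactant end of the path at ωB97M-V/def2-TZVP//B3LYP-D3(BJ)/def2-SVP in the gas phase was 1.9 kcal/mol too high, which counts as a hit.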